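I start with what the forecaster could see. It had the structures, the bonds that change, the level and the medium. It had no number from the calculation: no energy, no length, no bond order.

So I look at the step too: `CC(C)O[C:6](=O)[O:1]/[CH:5]=[CH:8]\[CH:4]=[N:3]\C>>CC(C)O[C:6](=O)[N:3](C)/[CH:4]=[CH:8]\[CH:5]=[O:1]`.

The step drawn here, read from left to right, is a 1,5-shift of an acyl group from oxygen to nitrogen.

I read the drawing. On the left, O1 joins C5 to the carbonyl carbon C6, which also bears the isopropoxy group. A chain runs from C5 through C8 and C4 to N3, and N3 carries a methyl group. On the right, C6 sits on N3, and C5 has become a formyl carbon. So N3-C6 forms and O1-C6 breaks. In the chain, as drawn, C4-C8 rises to a double bond and C5-O1 rises to a double bond. N3-C4 drops to a single bond and C8-C5 drops to a single bond. I commit to that reading.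

Now the forecast. The forecaster pictured N3 reaching C6 through a cyclic arrangement. It reasoned that C6 would turn tetrahedral-like as O1 was pushed off. It expected the released electrons to flow back along the chain. It judged that no discrete intermediate would be needed.

Then the height. The forecaster thought the nitrogen a moderate nucleophile and C6 only mildly electrophilic. It reasoned that this should raise the barrier. It argued that the cyclic arrangement would be entropically cheap. It expected the leaving oxygen to gain stabilization from the conjugated chain, which should lower the cost. The forecaster then guessed a barrier from these two pulls.

Then the shape. The forecaster expected the product to be noticeably more stable than the reactant, so the transition state should not be late. It assumed that a step of this kind would pass through a nearly tetrahedral carbon with both partial bonds substantially formed. It guessed a length for each bond from that balanced geometry. The forecaster concluded that the transition state would be central.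

Now the calculation. I begin with N3-C6. The path ends with an N3-C6 distance of 1.40 Å at the product end of the path. The optimised structure has an N3-C6 distance of 1.82 Å at the transition state.

The forecast of 1.85 Å for N3-C6 is 0.03 Å longer than the calculated value and counts as a hit.

I turn to the other bond. The path opens with an O1-C6 distance of 1.37 Å at the reactant end of the path. Next comes an O1-C6 distance of 1.49 Å at the transition state.

The forecast of 1.75 Å for O1-C6 is 0.26 Å longer than the calculated value.

I want a second measure. Bond orders are Wiberg bond orders in the IAO basis and charges are IAO charges, at B3LYP-D3(BJ)/def2-SVP. The same structure carries N3-C6 with a bond order of 0.46 at the transition state and O1-C6 with a bond order of 0.76. N3-C6 stands at 42% of its change in bond order. O1-C6 stands at 23% of its change in bond order. The two forming and breaking bonds have made 33% of their change in bond order on average. At the transition state, N3-C6 is further along than O1-C6. The step shows a synchronicity of 0.70 at the transition state. The blind forecast that the transition state would be central does not hold: the saddle point is early.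

What about the chain? Here I find C4-C8 with a bond order of 1.20 at the transition state and C5-O1 with a bond order of 1.22. Alongside stand N3-C4 with a bond order of 1.69 and C8-C5 with a bond order of 1.59.

Now the charges, atom by atom. N3 carries -0.27 e on N3 at the reactant end of the path, and then -0.15 e on N3 at the transition state. O1 carries -0.30 e on O1 at the reactant end of the path, and then -0.31 e on O1 at the transition state. C6 carries 0.67 e on C6 at the reactant end of the path, and then 0.64 e on C6 at the transition state.

Energy remains. What follows is free energy (harmonic, 1 M) at M06-2X/def2-TZVP on geometries from B3LYP-D3(BJ)/def2-SVP in the gas phase, with each barrier counted from the reactant at its lowest located minimum, wherever nothing else is named. The step as a whole comes with a reaction energy of -5.2 kcal/mol at M06-2X/def2-TZVP//B3LYP-D3(BJ)/def2-SVP in the gas phase, in free energy (harmonic, 1 M), between the reactant and the product, each at its lowest located minimum. To get there, the molecule has to cross a barrier of 19.3 kcal/mol at M06-2X/def2-TZVP//B3LYP-D3(BJ)/def2-SVP in the gas phase, in free energy (harmonic, 1 M), above the reactant at its lowest located minimum. The blind forecast of 24.0 kcal/mol for the barrier in free energy (harmonic, 1 M) above the reactant at its lowest located minimum at M06-2X/def2-TZVP//B3LYP-D3(BJ)/def2-SVP in the gas phase lies 4.7 kcal/mol over the calculated value.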